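What barrier does the step `C[CH2:3]O[CH:1](C)[O:5]O>>C[CH:3]1O[CH:1]1C.O[OH:5]` have, and what does its transition state look like?

The forecaster saw the structures, the bonds that change, the level and the medium, and it saw no number of the calculation. In the reactant, C1 bears a methyl group, a hydrogen, the ether oxygen and the peroxide oxygen O5, whose far end is a hydroxyl group. The ether oxygen links C1 to C3, and C3 bears a methyl group, the hydrogen H3 and a second hydrogen. On the product side, C1, C3 and the ether oxygen make up a three-membered ring, and O5 leaves as part of hydrogen peroxide. Two bonds form, C1-C3 and O5-H3, and two break, C3-H3 and C1-O5. The reacting atoms C1, C3, H3 and O5 form a ring of four atoms at the transition state.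

The forecaster reasoned that so tight a cycle would force poor orbital overlap. It expected the hydrogen to migrate across a constrained geometry and the ring closure to be awkward. The methyl group on C1 and the ether oxygen should help a little by stabilising the cation-like character on C1 as O5 departs. The forecaster judged that the peroxide oxygen would be a reasonable leaving group. It thought the hydrogen on C3 only modestly acidic. The forecaster concluded that these costs would outweigh that help in the barrier. It pictured C1-C3 at the transition state as short of a van der Waals contact yet well away from the final ring bond. It reasoned that the stabilisation at C1 would let C1-O5 stretch substantially before the new bonds were formed. The forecaster expected the forming and breaking bonds to be equally developed and the transition state to be central.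

For the energies that follow, energies are given in electronic energy at ωB97M-V/def2-TZVP//B3LYP-D3(BJ)/def2-SVP in the gas phase, unless something else is named, and a barrier is counted from the minimum at the reactant end of the path. The step carries a 22.3 kcal/mol reaction energy in electronic energy between the minima at the two ends of the path at ωB97M-V/def2-TZVP//B3LYP-D3(BJ)/def2-SVP in the gas phase. For the climb itself the calculation gives a barrier of 90.8 kcal/mol in electronic energy above the minimum at the reactant end of the path at ωB97M-V/def2-TZVP//B3LYP-D3(BJ)/def2-SVP in the gas phase. The blind forecast of 65.0 kcal/mol for the barrier in electronic energy above the minimum at the reactant end of the path at ωB97M-V/def2-TZVP//B3LYP-D3(BJ)/def2-SVP in the gas phase lies 25.8 kcal/mol under the calculated value.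

The geometry of the saddle point comes next, bond by bond. For the ring bond, the optimised structures have C1-C3 measuring 1.48 Å at the product end of the path and C1-C3 measuring 2.00 Å at the transition state. The forecast of 2.05 Å for C1-C3 is 0.05 Å longer than the calculated value and counts as a hit. For the departing oxygen on C1, the path runs from C1-O5 measuring 1.42 Å at the reactant end of the path to C1-O5 measuring 2.52 Å at the transition state. The forecast of 2.00 Å for C1-O5 is 0.52 Å shorter than the calculated value. H3 travels between C3 and O5 in the same step. On the carbon side, the calculation pairs C3-H3 measuring 1.10 Å at the reactant end of the path with C3-H3 measuring 1.34 Å at the transition state. On the oxygen side, O5-H3 measuring 1.29 Å stands beside O5-H3 measuring 0.97 Å at the product end of the path.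

How far has each bond come? Here the bond orders are of Wiberg's kind, in the IAO basis and the charges are IAO charges, at B3LYP-D3(BJ)/def2-SVP. Of the two breaking bonds, the bond order of C3-H3 at the transition state, 0.50, is larger than that of C1-O5, 0.20. Of the two forming bonds, the bond order of O5-H3 at the transition state, 0.35, is larger than that of C1-C3, 0.27. The migrating hydrogen carries a charge of 0.12 e on H3 at the reactant end of the path and a charge of 0.24 e on H3 at the transition state. Its oxygen partner carries a charge of -0.25 e on O5 at the reactant end of the path and a charge of -0.46 e on O5 at the transition state. Against each bond's whole change, C1-C3 has made 28% of its change in bond order, O5-H3 has made 41% of its change in bond order and C3-H3 has made 47% of its change in bond order. C1-O5 has made 79% of its change in bond order. The forecast that the forming and breaking bonds would be equally developed does not hold: on average the breaking bonds are further along. On the sequence, along the path C1-O5 changes before C1-C3, along the path C1-O5 changes before O5-H3 and along the path C1-O5 changes before C3-H3. Along the path C3-H3 and O5-H3 change together, and the path has a single stage. On average the four forming and breaking bonds stand at 49% of their change in bond order at the transition state. The blind forecast that the transition state would be central holds: the transition state is central.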